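`C=[C:9]=[O:2].CC(C)(C)[CH:7]=[C:1]=O`

A tert-butyl group and one hydrogen sit on C7 of one ketene, and C1 next to it carries its oxygen alone; the other ketene has a plain methylene end on C9, with O2 on the opposite side of C9: `C=[C:9]=[O:2].CC(C)(C)[CH:7]=[C:1]=O>>C=[C:9]1[O:2][C:1](=O)[C@@H:7]1C(C)(C)C`. As drawn, from left to right, this step is a [2+2] cycloaddition of two ketenes to a 4-alkylidene beta-lactone (the diketene type).

The partner `C=[C:9]=[O:2]` is the parent ketene, a chain of three heavy atoms, the methylene carbon, C9 and O2, joined by two double bonds, with two hydrogens on the end carbon and none on C9. The partner `CC(C)(C)[CH:7]=[C:1]=O` has the same kind of chain, made of C7, C1 and the oxygen on C1, and its one substituent is the tert-butyl group on C7. Each ketene uses a different double bond. The parent ketene uses C9-O2, its carbon-oxygen double bond. The substituted ketene uses C7-C1, its carbon-carbon double bond. The remaining double bond of each partner stands as drawn.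

Two bonds form between the partners. C7-C9 forms, joining the substituted carbon of one ketene to the central carbon of the other. C1-O2 forms, joining the central carbon of the substituted ketene to the oxygen of the parent ketene. C7-C1 drops to a single bond, and C9-O2 drops to a single bond.

What is new in the product is a four-membered ring holding three carbons and one oxygen. On that ring, C9 bears the methylene group by a double bond, C1 bears the carbonyl oxygen, and C7 bears the tert-butyl group and its hydrogen, drawn with one defined configuration.

The geometries come from B3LYP-D3(BJ)/def2-SVP; the barriers, electronic energies in the gas phase, count from the separated molecules. Between B3LYP/def2-SVP and B3LYP-D3(BJ)/def2-SVP this step's barrier moves by -6.2 kcal/mol: from 25.7 kcal/mol to 19.5 kcal/mol. Its class, 266 steps computed alike, has a median of -6.1 kcal/mol for that change, with eight of ten from -7.6 kcal/mol to -4.8 kcal/mol: this step lies inside that span. Add the class's median to a barrier at B3LYP/def2-SVP: in eight of ten or more of these steps the sum lay within 1.5 kcal/mol of the barrier at B3LYP-D3(BJ)/def2-SVP; on a next step of the class allow for as much. This step's own sum, 19.6 kcal/mol, misses its barrier at B3LYP-D3(BJ)/def2-SVP by 0.1 kcal/mol: within the allowance.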